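Take the reaction as drawn, `C1COC([N+:8]([BH3-:6])=[CH2:1])O1>>C1COC([N:8]([BH2:6])[CH3:1])O1`, and read off the groups on the reacting atoms. What sits on N8? It carries B6, the methylene end C1 and a ring carbon. That ring has five members, and the ring carbon stands between its two oxygens. What about the formal charges? N8 bears a positive one and B6 a negative one. B6 carries three hydrogens, H6 among them, and C1 carries two hydrogens and a double bond to N8. The step drawn here, read from left to right, is a hydride shift from boron to carbon in the Lewis adduct of a borane and an imine. The step starts from the Lewis adduct of the borane and the imine, and the B-N bond stays; the saddle point and the path are computed here for that adduct alone, in the gas phase. Which bonds change? The B6-H6 bond breaks, and the H6-C1 bond forms. C1-N8 drops to a single bond. What is new in the product? C1 is a methyl group on N8, B6 bears two hydrogens, and both formal charges are gone. The geometries come from B3LYP-D3(BJ)/def2-SVP; the barriers, electronic energies in the gas phase, count from the reactant at its lowest located minimum. The barrier of this step: 25.8 kcal/mol at M06-2X/def2-TZVP; 25.1 kcal/mol at ωB97M-V/def2-TZVP; the move, -0.7 kcal/mol. The moves of 108 steps computed alike in its class have the median -0.5 kcal/mol; eight of ten of those steps lie between -0.9 kcal/mol and +0.3 kcal/mol: this step lies inside that span. In the median the class hardly moves, by -0.5 kcal/mol: what matters is the allowance; on a next step computed alike the M06-2X/def2-TZVP barrier and the class's median together estimate the barrier that ωB97M-V/def2-TZVP would give, allowance 0.8 kcal/mol: no fewer than eight of ten counted steps lay within the allowance. Before anything is added, this step's two barriers stand 0.7 kcal/mol apart; the class's median added gives a sum of 25.3 kcal/mol, 0.2 kcal/mol away: within the allowance. This step belongs to the 108 steps counted.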